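`Clc1ccc(-c2ccc[c:1]([N:2]=[N+:9]=[N-:5])[n:7]2)cc1>>Clc1ccc(-c2ccc[c:1]3[n:2][n:9][n:5][n:7]23)cc1`

`c1cc(-c2ccoc2)[n:7][c:1]([N:2]=[N+:9]=[N-:5])c1>>c1cc(-c2ccoc2)[n:7]2[n:5][n:9][n:2][c:1]2c1`

Read from left to right, both reactions drawn here are of one class: each is an azide-tetrazole ring closure.

The 4-chlorophenyl member and the 3-furyl member share a pyridine ring whose nitrogen, N7, is bonded to the ring carbon C1. C1 carries an azide chain: N2 sits on C1, N9 comes next with a formal positive charge, and the terminal N5 bears a formal negative charge. In both members the drawing has one new bond, N7-N5, which joins the ring nitrogen to the terminal azide nitrogen, and it has no bond that breaks. The one group that differs stands on the other pyridine carbon bonded to N7. That carbon is a neighbour of N7, the atom that gains a bond, and the group therefore sits next to a reacting atom and not on one. In the 4-chlorophenyl member the group is a benzene ring with chlorine on the carbon opposite its point of attachment. In the 3-furyl member it is a five-membered ring of four carbons and one oxygen, attached through a carbon separated from the oxygen by one further carbon. Each product is a neutral fused bicycle: a five-membered ring of four nitrogens and one carbon shares an edge with the six-membered ring of the starting pyridine, and the varied group stays on its carbon.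

The two barriers have the same kind of zero: the reactant at its lowest located minimum; two barriers that lie 1.0 kcal/mol or less apart count as too close to call; both levels use one set of geometries, optimised at B3LYP-D3(BJ)/def2-SVP; all barriers here are electronic energies in the gas phase. At B3LYP/def2-SVP, the 4-chlorophenyl member has a barrier of 21.9 kcal/mol and the 3-furyl member one of 20.7 kcal/mol; the 3-furyl member's is the lower by 1.2 kcal/mol. For the 4-chlorophenyl member the barrier at B3LYP-D3(BJ)/def2-SVP is 20.8 kcal/mol, for the 3-furyl member it is 19.6 kcal/mol; between the two lies a gap of 1.2 kcal/mol, the 3-furyl member being the lower. Set against B3LYP/def2-SVP, B3LYP-D3(BJ)/def2-SVP moves the 4-chlorophenyl member's barrier by -1.1 kcal/mol and the 3-furyl member's by -1.1 kcal/mol: taken as the 3-furyl member's barrier less the 4-chlorophenyl member's, the gap is -1.2 kcal/mol before the change and after, the same to the tenth. For the 424 pairs counted in this class, which 368 reactions make up, the same change of level moves a barrier by 0.6 kcal/mol in the median and a pair's gap by 0.1 kcal/mol, sizes without sign; eight of ten gaps move by 0.1 kcal/mol or less; among the 86 pairs with a called gap at B3LYP/def2-SVP the order is the same at B3LYP-D3(BJ)/def2-SVP for 79, the other way round for none and too close to call for 7; this pair is one of those counted. Turning to a further pair of the class, the estimate of the gap at B3LYP-D3(BJ)/def2-SVP is the gap at B3LYP/def2-SVP, to within 0.1 kcal/mol in eight cases of ten; the barriers themselves move at least twice as far: 0.6 kcal/mol in the median against 0.1 kcal/mol; how true either level is lies outside these numbers. This pair's gap moves by 0.0 kcal/mol, within the allowance of 0.1 kcal/mol; and the order stands: the lower barrier is the 3-furyl member's at B3LYP/def2-SVP and at B3LYP-D3(BJ)/def2-SVP.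

How often such an estimate holds was counted on some computed cases of the class; for further cases it may hold less often.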